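Which bonds have to be made and broken in `CC[C:4](=[CH2:5])[CH:2]=[O:6].C1C[CH:7]=[CH:9]O1>>CC[C:4]1=[CH:2][O:6][C@@H:7]2CCO[C@@H:9]2[CH2:5]1`? Two bonds form, C5-C9 and O6-C7, and each of them joins one molecule to the other.

As drawn, from left to right, this step is a hetero-Diels-Alder reaction of a heterodiene with an alkene.

What are the two molecules on the left? One is an aldehyde with C2 as its carbonyl carbon, double-bonded to O6. C2 is joined by a single bond to C4, and C4 is double-bonded to the methylene end C5. C4 also carries an ethyl group. The four atoms C5, C4, C2 and O6 are the heterodiene. The other molecule is a five-membered ring with one oxygen atom and one double bond, C9-C7, which is the alkene. C9, the ring end of C5-C9, carries the ring oxygen; C7, the ring end of O6-C7, carries a ring methylene group.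

What is lost? No pair of atoms comes apart. C5-C4 drops to a single bond, and so do C2-O6 and C9-C7. C4-C2 rises to a double bond.

What stands on the right? One molecule with two fused rings. A new six-membered ring of C4, C2, O6, C7, C9 and C5 shares C9-C7 with the five-membered ring. C7 and C9 are drawn as stereocentres.

The class is one in which two molecules become one; a reaction energy here is the product side's energy less the reactant side's, taken between the separate, relaxed molecules of the two sides; geometries, harmonic frequencies and energies are all computed at B3LYP-D3(BJ)/def2-SVP in the gas phase; 298.15 K, every species an ideal gas at 1 atm. The correction of this step is +18.7 kcal/mol: its reaction energy is -28.9 kcal/mol in electronic energy and -10.2 kcal/mol in free energy. The entropy term alone comes to +15.0 kcal/mol: the product is one molecule where two moved and turned freely, and that motion is now vibration; beside the entropy term stands +3.7 kcal/mol of zero-point energy and thermal enthalpy. For the 22,021 computed steps of whatever class in which two molecules become one, the largest with 28 non-hydrogen atoms, the corrections have their median at +18.1 kcal/mol; +16.1 kcal/mol to +19.7 kcal/mol holds four in five; for a step whose class is not counted, that gives: electronic reaction energy plus 18.1 kcal/mol, margin 2.0 kcal/mol. That margin comes from the classes counted, most of them cycloadditions, and does not hold for every class: many steps that join two molecules add only about 15 kcal/mol. For the 174 steps counted in this class alone the correction has a median of +19.1 kcal/mol and spans +18.3 kcal/mol to +19.8 kcal/mol in four cases of five; this step lies inside that range. The reaction energy in free energy of a further step of this class is estimated by its electronic reaction energy plus 19.1 kcal/mol, the margin being 0.8 kcal/mol, that range's farthest reach from its median; the margins told here describe the correction's spread, not the reaction energy's accuracy. For this step the count of molecules alone leads to -10.8 kcal/mol, the calculation to -10.2 kcal/mol: a gap of 0.6 kcal/mol, inside the count's margin of 2.0 kcal/mol. The class's rule, worked likewise: -28.9 kcal/mol plus 19.1 kcal/mol gives -9.8 kcal/mol, 0.4 kcal/mol from the computed -10.2 kcal/mol, inside the class's margin of 0.8 kcal/mol; here the class's rule comes nearer.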